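Given `OC1[CH2:5][CH:6]1[OH:4].O=[C:1]=[NH:2]>>O=[C:1]([NH2:2])[CH2:5]C(O)[CH:6]=[O:4]`, with C5-C1 and N2-H4 to be made and C5-C6 and O4-H4 to be broken, how high is the barrier of this step? The steps classed with this one are steps that start from two molecules, taken from a public data set and computed anew; they share one pattern of bonds with it: a carbon-carbon bond forms, a hydrogen-nitrogen bond forms, a carbon-carbon bond breaks, a hydrogen-oxygen bond breaks, a carbon-oxygen single bond becomes a double bond and a carbon-nitrogen double bond becomes a single bond. Membership goes by the changing bonds and by which of them share an atom, not by what else the molecules bear; the largest member has 10 non-hydrogen atoms. The diol `OC1[CH2:5][CH:6]1[OH:4]` is a three-membered carbon ring. C5 is its methylene carbon, C6 bears a hydrogen and the hydroxyl group with O4 and H4, and the third ring carbon, which carries no label, bears a hydrogen and a further hydroxyl group. The partner `[NH:2]=[C:1]=O` is isocyanic acid: C1 stands between an oxygen and N2, with a double bond to each, and N2 bears one hydrogen. C5-C6 is a ring bond; it breaks and the ring opens. C5-C1 forms, joining the methylene carbon to the carbon of isocyanic acid. O4-H4 breaks, and N2-H4 forms. C6-O4 rises to a double bond, and C1-N2 drops to a single bond. At the saddle point the reacting atoms form a ring of six atoms. The product is an open chain in which C5 links C1 to the carbon with the hydroxyl group. C1 now bears its oxygen, N2 and C5, N2 bears two hydrogens, the former H4 among them, and C6 is an aldehyde carbon with a hydrogen and O4. Measured from the separated molecules, the two barriers share one level, B3LYP-D3(BJ)/def2-SVP, which also gave geometries and harmonic frequencies; each gas counts as ideal, 1 atm, 298.15 K; in this class two molecules meet at the saddle point. A free energy of activation holds more than the electronic barrier: the changes in zero-point energy and thermal enthalpy, and the entropy change times minus the temperature. This step has an electronic barrier of 38.4 kcal/mol; in free energy it stands at 50.8 kcal/mol: a correction of +12.4 kcal/mol. The entropy term alone comes to +12.1 kcal/mol: at the saddle point two molecules move as one unit, and free motion has turned into vibration. 129 steps counted for the class: a median correction of +11.1 kcal/mol, four in five between +9.9 kcal/mol and +12.4 kcal/mol; this step's correction lies at the upper end of that range. The rule to carry over: electronic barrier plus 11.1 kcal/mol gives the barrier in free energy, within 1.3 kcal/mol for at least four in five counted steps. This step's own sum, 49.5 kcal/mol, misses the computed 50.8 kcal/mol by 1.3 kcal/mol: inside the margin.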